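Start with the ring of six atoms in which the bonds change. Walk round it in the isopropyl member, `CC(C)[N+:4](=[CH2:7])[B-:5](F)(F)[CH2:8]/[CH:2]=[CH:9]/C`: C7 is double-bonded to N4, N4 is bonded to B5, B5 to C8, C8 to C2, and C2 is double-bonded to C9. Can you see where the ring closes? Between C9 and C7, the two ends of that chain. Here is the step as drawn: `CC(C)[N+:4](=[CH2:7])[B-:5](F)(F)[CH2:8]/[CH:2]=[CH:9]/C>>CC(C)[N:4]([CH2:7][C@H:9](C)[CH:2]=[CH2:8])[B:5](F)F`. C9-C7 forms and C8-B5 breaks in the same step. Meanwhile C2-C8 rises to a double bond, C9-C2 drops to a single bond, and N4-C7 drops to a single bond.

Now make the one change. The second member, `COC[N+:4](=[CH2:7])[B-:5](F)(F)[CH2:8]/[CH:2]=[CH:9]/C`, carries a methoxymethyl group on N4 where the first carries an isopropyl group. Where does that put the change? On N4 itself, a member of the ring. C9-C7 forms at one neighbour of N4, and C8-B5 breaks at the other. So you have two open questions: what happens to the barrier, and what happens to each of those two bonds at the transition state?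

Take the barrier. A word on the energies: here the level is ωB97M-V/def2-TZVP//B3LYP-D3(BJ)/def2-SVP in the gas phase, energies are told in electronic energy and a barrier is measured from the reactant at its lowest located minimum, save where something else is named. In the calculation, going from the isopropyl member to the methoxymethyl member lowers the barrier in electronic energy above the reactant at its lowest located minimum at ωB97M-V/def2-TZVP//B3LYP-D3(BJ)/def2-SVP in the gas phase by 4.8 kcal/mol, from 10.6 kcal/mol to 5.8 kcal/mol.

Now turn to the two transition states, and keep one definition at hand. By bond order is meant the Wiberg bond order in the IAO basis, at B3LYP-D3(BJ)/def2-SVP. Where on the path do they stand? Here, the transition state is early in both members. Begin at C7, the neighbour of N4 that receives the new bond. How far has C9-C7 come? For this bond, the share of its change in bond order that C9-C7 has made at the transition state of the isopropyl member, 44%, is larger than that at the transition state of the methoxymethyl member, 38%. Then cross the ring to B5, the other neighbour of N4, and ask the same of the breaking bond. There, the share of its change in bond order that C8-B5 has made at the transition state of the isopropyl member, 33%, is larger than that at the transition state of the methoxymethyl member, 25%. And the two bonds as a pair? For the pair, the mean share of their change in bond order that the two forming and breaking bonds have made at the transition state of the methoxymethyl member, 32%, is smaller than that at the transition state of the isopropyl member, 39%. How evenly do they change? Here the calculation finds that the synchronicity at the transition state of the isopropyl member, 0.86, is larger than that at the transition state of the methoxymethyl member, 0.79.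

Where does the step end? The isopropyl member ends at `[CH2:8]=[CH:2][C@@H:9](C)[CH2:7][N:4]([B:5](F)F)C(C)C` and the methoxymethyl member at `[CH2:8]=[CH:2][C@H:9](C)[CH2:7][N:4](COC)[B:5](F)F`, each with a double bond between C2 and C8. For these two ends, the reaction energy in electronic energy between the reactant and the product, each at its lowest located minimum at ωB97M-V/def2-TZVP//B3LYP-D3(BJ)/def2-SVP in the gas phase for the isopropyl member, -22.6 kcal/mol, is higher than that for the methoxymethyl member, -29.8 kcal/mol.

One more comparison remains, and you can set it beside the first one yourself. The barrier in electronic energy above the reactant at its lowest located minimum at B3LYP-D3(BJ)/def2-SVP in the gas phase for the isopropyl member, 7.5 kcal/mol, is higher than that for the methoxymethyl member, 3.2 kcal/mol.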